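For the step `N(C(NC(=O)c1ccc(F)cc1)=O)c1cc(C)c([c:8]c1C(C)C)OC[CH:1]=[CH2:3]>>Fc1ccc(C(=O)NC(=O)Nc2c(C(C)C)[c:8]3c(c(C)c2)OC[C@H:1]3[CH2:3])cc1`, how high is the barrier to joining C8 to C1, and where does the step finish in energy?

What happens here is an attack of an aryl radical on an allyl group that closes a five-membered ring. Which atoms are involved? In the reactant, C8 is the ring carbon that carries the radical, and it stands between the ring carbon bearing the oxygen and the ring carbon bearing the isopropyl group. The oxygen links its ring carbon to a methylene group, and this methylene carries C1, which is double-bonded to the terminal C3.

Which bonds have to change? One bond forms, C1-C8, and none is drawn as breaking. C8, the oxygen-bearing ring carbon, the oxygen, the methylene carbon and C1 make up the new five-membered ring. C3-C1 becomes single, and C3 carries the radical in the product.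

How long are these two bonds at the transition state? The geometries give C3-C1 of length 1.32 Å at the path's reactant end. Next to that stand C1-C8 measuring 2.30 Å at the transition state and C3-C1 measuring 1.35 Å at the transition state. The optimised structures also give C1-C8 measuring 1.53 Å at the product end and C3-C1 measuring 1.49 Å at the path's product end.

Now the energies. For these, gas-phase electronic energy is meant, measured from the path's first minimum. Both energies and geometries rest on the neural network potential OrbMol v2. The step has a barrier of 4.4 kcal/mol. It comes with a reaction energy of -30.3 kcal/mol, from one end of the path to the other. The barrier comes from one starting conformer. The potential imitates ωB97M-V in def2-TZVPD.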